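`CCOC[C:6][N:7](C)C.C[SiH3:4]`

C6 is a carbene carbon with two substituents: N7 of a dimethylamino group and the methylene carbon of an ethoxymethyl group. Si4 carries one methyl group and three hydrogens, and H4 is the hydrogen that moves. The step as drawn is `CCOC[C:6][N:7](C)C.C[SiH3:4]>>CCOC[C@@H:6]([N:7](C)C)[SiH2:4]C`. The step drawn here, read from left to right, is an insertion of a singlet carbene into the Si-H bond of a hydrosilane. C6-Si4 and C6-H4 form, and Si4-H4 breaks, so C6 ends up bearing N7, Si4, the former H4 and the ethoxymethyl group.

The forecaster reasoned that the lone pair on N7 would donate into the empty p orbital at C6. The forecaster argued that this donation would blunt the electrophilicity of C6 and leave a barrier above that of unstabilized carbenes. The ethoxymethyl group should offset part of this donation through its inductive pull. The forecaster reasoned that H4 would carry hydride character. The forecaster expected H4 to lean toward the empty p orbital at C6 with Si4-H4 stretching. That hydrogen transfer should govern the barrier, with C6-H4 changing before C6-Si4. Silicon would then slide over to C6 with no further resistance, and the forecaster concluded that the path would run in two stages. The transition state should lie roughly midway through the hydrogen transfer, and the forecaster judged it central.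

Now the path itself. Energies are given in electronic energy at B3LYP-D3(BJ)/def2-SVP in the gas phase, unless something else is named, and a barrier is counted from the complex of the two partners. By bond order is meant the Wiberg bond order in the IAO basis. The atoms to watch are C6, Si4 and H4: 1% into the stretch of the path in which the bonds change, the electronic energy at B3LYP-D3(BJ)/def2-SVP in the gas phase stands at 2.0 kcal/mol above the complex of the two partners; C6-Si4 is 2.87 Å long (bond order 0.10), C6-H4 is 2.50 Å long (0.02), Si4-H4 is 1.49 Å long (0.93).

Where does the transition state lie? The transition state comes at 71% of the stretch of the path in which the bonds change. The blind forecast that the transition state would be central holds: the three forming and breaking bonds have made 42% of their change in bond order at the transition state, on average: by that measure (under 40% early, over 60% late) it is central; where it lies on the way, in per cent of the stretch, is another measure.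

How high is the saddle point? The calculation gives a 7.8 kcal/mol barrier in electronic energy above the complex of the two partners at ωB97M-V/def2-TZVP//B3LYP-D3(BJ)/def2-SVP in the gas phase. The path's own profile shows a 7.3 kcal/mol barrier in electronic energy above the complex of the two partners at B3LYP-D3(BJ)/def2-SVP in the gas phase. The blind forecast of 12.0 kcal/mol for the barrier in electronic energy above the complex of the two partners at B3LYP-D3(BJ)/def2-SVP in the gas phase was 4.7 kcal/mol too high.

Do the bonds at C6 change together or one after the other? The blind forecast that C6-H4 would change before C6-Si4 along the path does not hold: along the path C6-H4 lags behind C6-Si4. Taking the forming bonds in turn, C6-Si4 reaches half of its change at 62% of the stretch of the path in which the bonds change, and C6-H4 reaches half of its change at 80% of that stretch. On the breaking side, Si4-H4 reaches half of its change at 77% of that stretch. C6-Si4 is further along than C6-H4 at the transition state, and at the transition state, C6-Si4 is further along than Si4-H4. For the shape of the path, the blind forecast that the path would run in two stages does not hold: along the path the bonds change in one stage.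

The bond to watch now is Si4-H4: 74% into the stretch of the path in which the bonds change, the electronic energy at B3LYP-D3(BJ)/def2-SVP in the gas phase stands at 7.1 kcal/mol above the complex of the two partners; C6-Si4 is 2.05 Å long (bond order 0.58), C6-H4 is 1.71 Å long (0.32), Si4-H4 is 1.62 Å long (0.54). At 74% of that stretch the path is not yet at its end: the energy there lies 53.3 kcal/mol above the minimum at the product end of the path. The calculation puts the overall step at a reaction energy of -46.2 kcal/mol in electronic energy between the minima at the two ends of the path at B3LYP-D3(BJ)/def2-SVP in the gas phase.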